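`C[O:3][c:1]1ccc(F)[cH:5][c:8]1-[c:2]1[cH:4]cnc2[nH]c(C3=CCN([C@H]4CC[C@H](C(=O)O)CC4)CC3)c[c:7]21`
`COc1c[c:9]([O:17]C)[c:18](-[c:11]2[n:14]3[cH:10]cccc3n[c:16]2/[CH:15]=C/C(=O)/C=C/c2ccccc2)[cH:13]c1`

The bond that moves is the one joining two rings: C8-C2 in molecule A, `C[O:3][c:1]1ccc(F)[cH:5][c:8]1-[c:2]1[cH:4]cnc2[nH]c(C3=CCN([C@H]4CC[C@H](C(=O)O)CC4)CC3)c[c:7]21`, and C11-C18 in molecule B, `COc1c[c:9]([O:17]C)[c:18](-[c:11]2[n:14]3[cH:10]cccc3n[c:16]2/[CH:15]=C/C(=O)/C=C/c2ccccc2)[cH:13]c1`. In each the step is a rotation about the bond linking two aromatic rings, by way of the flat form. On one side of each bond sits a benzene ring with a methoxy group on it: in molecule A that ring also carries a fluorine atom, and in molecule B a second methoxy group stands further round the ring. Both energies and geometries were taken from OrbMol v2 (a neural network potential). The other side is where the two drawings part company. C2 belongs to the six-membered pyridine ring of a pyrrolopyridine, whereas C11 belongs to the five-membered ring of an imidazopyridine.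

Begin with the neighbours of each axis, as these are the atoms that have to slip past one another during the turn. Next to the axis of molecule A, C7 belongs to a fused ring, C4 bears a hydrogen, C1 bears a methoxy group and C5 bears a hydrogen. In the flat form of molecule A C1 lines up with C4, and C5 with C7. Now follow the angle between the rings through the turn. The twist about C8-C2 of molecule A reads 0° at the saddle, against about 50° before the turn and about 50° after the turn. Where C1 of molecule A passes C4, O3···H4 closes to 1.99 Å in the transition state. The fluorine atom sits on the far edge of its ring, on the carbon bonded to C5.

Turn now to the second drawing, where the fused system is joined through its five-membered ring. Around C11-C18 of molecule B, N14 belongs to a fused ring, C16 bears an alkene or imine carbon, C13 bears a hydrogen and C9 bears a methoxy group. The carbon on C16 carries H15 and starts a chain that runs through a ketone to a phenyl ring. In the flat form of molecule B C16 lines up with C13, and N14 with C9. Before the turn the twist of one ring against the other of molecule B is about 60°, at the saddle point 5°, after the turn about 60°. Where C16 of molecule B passes C13, H15···H13 closes to 1.89 Å at the saddle point. On the other edge, H10 sits on the ring carbon bonded to N14, and O17 is the oxygen of the methoxy group on C9. At the transition state, where N14 of molecule B meets C9, H10···O17 is down to 1.93 Å. The axis itself and the ring around it also respond. C11-C18 of molecule B moves from 1.47 Å through 1.49 Å at the transition state to 1.47 Å. The angle C11-C18-C13 of molecule B reads 117° at the transition state, against 121° before the turn and 121° after the turn.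

What does each turn cost? Gas-phase electronic energy is meant, measured from the starting form. The numbers to hold are a saddle point 7.8 kcal/mol above the start for molecule A and a 19.3 kcal/mol barrier for molecule B. Each barrier comes from one starting conformer only. End minus start of molecule A comes to 0.0 kcal/mol, and the two count as level. End minus start of molecule B is 0.0 kcal/mol, too little to call one the lower. A single transition state was found for each molecule, and more may exist. Keep the far ends of both drawings in view as well: molecule A carries a tetrahydropyridine on its pyrrole ring, with a cyclohexane carboxylic acid on the ring nitrogen, and molecule B has its ketone chain and phenyl ring. The potential was built to copy ωB97M-V with def2-TZVPD. Set side by side, the two figures give the comparison I care about for the shape of these compounds. Molecule B has the higher barrier, 11.5 kcal/mol above that of molecule A. The benzene side of each axis offers the same pair of neighbours, a methoxy group and a hydrogen, and the partner rings are what set the two apart at the axis. These molecules differ in more than the groups next to the axis.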